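A: Given only `O=C[C@H]1CCO1` and `C1C[C@@]2(CO2)O1`, the forecaster thought first of a hydrogen shift joined to a ring closure.

B: Read the bonds off for me.

A: In `C1C[C@H:3]([CH:5]=[O:6])O1>>C1C[C@@:3]2(O1)[O:6][CH2:5]2` the hydrogen H3 sits on the ring carbon C3, which also carries the formyl group. C3-H3 breaks. C5-H3 forms. O6-C3 forms as well, so a three-membered ring closes on a carbon that already belongs to a four-membered ring.

B: How did the reasoning go from there to a barrier?

A: The forecaster reasoned that the hydrogen would have to bridge two carbons in a cramped three-centre arrangement. It reasoned that the oxygen would meanwhile have to reach back to a carbon already bearing an ether oxygen. The forecaster judged that giving up a stable carbonyl group for two small rings sharing one carbon should cost much energy. It also expected repulsion between the lone pairs of the two oxygens on that carbon. For a neutral molecule with no catalyst, the forecaster concluded that the barrier should be very high.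

B: And the look of the transition state?

A: The forecaster argued that a step costing so much energy should have a late, product-like transition state. It pictured the hydrogen as still bridging, and it expected the contact to the carbonyl carbon to be the shorter of the two.

B: Then let us go through the calculation. Where does the hydrogen stand?

A: Take the bond it leaves. The starting structure has a C3-H3 distance of 1.11 Å at the reactant end of the path, and the saddle point shows a C3-H3 distance of 1.97 Å at the transition state. On that distance, the forecast of 1.40 Å for C3-H3 came out 0.57 Å too short.

B: What of the bond it makes?

A: The optimised saddle point has a C5-H3 distance of 1.18 Å, against a C5-H3 distance of 1.10 Å at the product end of the path. The blind forecast of 1.30 Å for C5-H3 at the transition state came out 0.12 Å too long, which counts as a hit.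

B: Has the oxygen arrived at C3?

A: The computed geometry places an O6-C3 distance of 2.30 Å, while the closed ring has an O6-C3 distance of 1.39 Å at the product end of the path.

B: Distances are one measure. What do the bond orders say?

A: A word on terms: by bond order is meant the Wiberg bond order in the IAO basis, by charge the IAO charge, at B3LYP-D3(BJ)/def2-SVP. With that, C3-H3 stands at 91% of its change in bond order at the transition state, and C5-H3 stands at 80% of its change in bond order. For the ring closure, O6-C3 stands at 25% of its change in bond order.

B: Is there a sequence along the path?

A: Along the path C3-H3 and C5-H3 change together. As for the oxygen, along the path O6-C3 lags behind C5-H3. Even so, the path runs in one stage.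

B: Which motion carries the molecule over the top?

A: The saddle point has a single imaginary frequency of 420i cm-1, and C3-H3 makes up 88% of the stretching of the three forming and breaking bonds in the imaginary mode.

B: Do the charges move?

A: On the oxygen the calculation finds O6 with a charge of -0.37 e at the reactant end of the path and O6 with a charge of -0.66 e at the transition state. The spiro carbon appears as C3 with a charge of 0.06 e at the reactant end of the path and then C3 with a charge of 0.35 e at the transition state.

B: Where does all that place the transition state on the way to the product?

A: Over the set, the three forming and breaking bonds have made 65% of their change in bond order on average. The blind forecast that the transition state would be late holds: the transition state is late.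

B: Now the energies. What is the convention?

A: Here barriers are counted from the minimum at the reactant end of the path; unless something else is named they are given in electronic energy, in the gas phase, at ωB97M-V/def2-TZVP//B3LYP-D3(BJ)/def2-SVP. The two ends of the path are separated by a reaction energy in electronic energy between the minima at the two ends of the path at ωB97M-V/def2-TZVP//B3LYP-D3(BJ)/def2-SVP in the gas phase that comes to 12.3 kcal/mol.

B: How high is the climb?

A: The saddle point stands at a barrier in electronic energy above the minimum at the reactant end of the path at ωB97M-V/def2-TZVP//B3LYP-D3(BJ)/def2-SVP in the gas phase that comes to 61.4 kcal/mol. Against that number, the blind forecast of 80.0 kcal/mol for the barrier in electronic energy above the minimum at the reactant end of the path at ωB97M-V/def2-TZVP//B3LYP-D3(BJ)/def2-SVP in the gas phase came out 18.6 kcal/mol too high.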